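Two bonds have to be made in `O=[C:4]=[C:3](F)F.CC[C:9]#[C:8]C(F)(F)F>>CC[C:9]1=[C:8](C(F)(F)F)[C:3](F)(F)[C:4]1=O`: C3-C8 and C4-C9. Alongside them, C3-C4 drops to a single bond and C9-C8 drops to a double bond. The drawn product carries a ring of four carbon atoms. In the open-chain partner, C9 bears an ethyl group and C8 a trifluoromethyl group, while in the other partner C3 bears two fluorine atoms and C4 the oxygen.

The second member is drawn as `O=[C:4]=[C:3](F)F.N#CC[C:9]#[C:8]C(F)(F)F>>N#CC[C:9]1=[C:8](C(F)(F)F)[C:3](F)(F)[C:4]1=O`. Its group on C9 is cyanomethyl, and nothing else differs. The change therefore sits directly on an atom that gains a bond, the new C4-C9 bond, and right beside C8, which gains the new C3-C8 bond.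

Before anything can be said about this swap, several things have to be known. What does it do to the barrier? Does the bond at the changed atom stand differently at the transition state? What happens at C8, next door? Does the end of the step move?

The barrier comes first. Unless something else is named, barriers are counted from the complex of the two partners and given in electronic energy, in the gas phase, at ωB97M-V/def2-TZVP//B3LYP-D3(BJ)/def2-SVP. Across the pair, going from the ethyl member to the cyanomethyl member raises the barrier in electronic energy above the complex of the two partners at ωB97M-V/def2-TZVP//B3LYP-D3(BJ)/def2-SVP in the gas phase by 1.5 kcal/mol, from 14.1 kcal/mol to 15.6 kcal/mol. That energy names no atom, and the atoms are what the structures can speak to. Each member's transition state has to be opened up in turn. Bond orders are Wiberg bond orders in the IAO basis and charges are IAO charges, at B3LYP-D3(BJ)/def2-SVP.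

Where on the path do these structures stand? The transition state is early in both members. The swapped group sits on C9, and the bond to ask about next is C4-C9. How does it compare with C3-C8 in the ethyl member? C4-C9 is further along than C3-C8 at the transition state of the ethyl member. The same question goes to the other structure. C4-C9 is further along than C3-C8 at the transition state of the cyanomethyl member.

How far has each bond come, and what do the charges at C3, C4 and C9 do when the group is swapped? The two members are about the same in the share of its change in bond order that C3-C8 has made, the share of its change in bond order that C4-C9 has made, the charge on C3, the charge on C4 and the charge on C9, all at the transition state.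

What of C8, the atom with the trifluoromethyl group, beside the changed position? The charge on C8 at the transition state of the cyanomethyl member, -0.02 e, is more positive than that at the transition state of the ethyl member, -0.05 e.

Where does the step end once the ring stands? The reaction energy in electronic energy between the minima at the two ends of the path at ωB97M-V/def2-TZVP//B3LYP-D3(BJ)/def2-SVP in the gas phase for the ethyl member, -69.4 kcal/mol, and that for the cyanomethyl member, -70.1 kcal/mol, are about the same.

One doubt remains: how much of the gap between the two barriers hangs on the method? The calculation has a barrier for the ethyl member of 11.5 kcal/mol in electronic energy above the complex of the two partners at B3LYP-D3(BJ)/def2-SVP in the gas phase. Beside it stands a barrier for the cyanomethyl member of 12.4 kcal/mol in electronic energy above the complex of the two partners at B3LYP-D3(BJ)/def2-SVP in the gas phase.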